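`O=C(NO)c1ccc([CH2:7][N:3]([C:2](=[O:4])[c:8]2c3ccccc3cc[cH:6]2)[CH2:5]C(=O)[NH:1]C2CCCCC2)cc1`

The moving part is the bond C2-N3, the link between a carbonyl carbon and its nitrogen in `O=C(NO)c1ccc([CH2:7][N:3]([C:2](=[O:4])[c:8]2c3ccccc3cc[cH:6]2)[CH2:5]C(=O)[NH:1]C2CCCCC2)cc1`.

What happens here is a rotation around the carbon-nitrogen bond of a tertiary amide.

At one end of this bond, C2 carries the carbonyl oxygen O4 and the ring carbon C8, which belongs to a naphthalene unit and sits next to a ring fusion. At the other end, N3 carries two methylene arms. The arm through C5 leads to a second amide, whose nitrogen bears H1 and a cyclohexyl ring. The arm through C7 leads to a benzene ring with a hydroxamic acid group at the opposite ring position.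

The source of both geometries and energies is a neural network potential named OrbMol v2.

The drawing leaves several matters open. Which arm sits beside O4 at each end of the motion? Does C2-N3 stretch on the way over, and do the three bonds at N3 stay in one plane? Does H1 stay within reach of O4 once the arms have traded places? Does the naphthalene unit stay still on its own bond to C2? What does the passage cost, and how do the two ends compare?

Begin with the arms. The side of O4 is held by C5 in the starting form and by C7 in the final form. The dihedral angle O4-C2-N3-C5 reads 78° at the top of the barrier, against about 5° in the starting form and about 180° in the final form. The torsion angle O4-C2-N3-C7 goes from about -160° through -74° at the top of the barrier to about 0°. At the top of the barrier C5 and C7 straddle the carbonyl plane and lean toward O4.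

Now the bonds around the moving centre. C2-N3 is 1.36 Å in the starting form, 1.43 Å at the top of the barrier and 1.36 Å in the final form. C2-O4 runs from 1.23 Å in the starting form to 1.21 Å at the top of the barrier and to 1.22 Å in the final form. C2-C8 is 1.50 Å in the starting form, 1.49 Å at the top of the barrier and 1.50 Å in the final form. At the top of the barrier the sum of the three bond angles at N3 comes to about 355°; it is 358° in the starting form and 360° in the final form.

Two further motions complete the shape. The distance H1···O4 is 2.1 Å in the starting form, 2.0 Å at the top of the barrier and 4.0 Å in the final form. C2-C8 turns as well on the way; in the starting form the twist about C2-C8 (zero when flat) is about 60°, at the top of the barrier about 0°, in the final form about 85°.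

The potential imitates ωB97M-V in def2-TZVPD.

The energies answer the last question.

The zero is the starting form, in gas-phase electronic energy, except where stated.

The passage takes a barrier of 19.5 kcal/mol in electronic energy.

The path was followed from one initial conformer.

On the free energy scale, the same passage carries a free energy barrier of 18.6 kcal/mol at 298 K (Grimme's treatment of low modes).

Only one of the two paths over the top was calculated.

End minus start comes to 0.8 kcal/mol in electronic energy, and the two count as level. The free energy of the step at 298 K comes to 0.2 kcal/mol.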